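The bonds to make and to break are named by the atom labels of this reaction: `C[C:1](/[CH:3]=[C:9](/Oc1ccccc1)[CH:4]=[CH2:8])=[C:5]=O>>C[C:1]1=[CH:3][C:9](Oc2ccccc2)=[CH:4][CH2:8][C:5]1=O`. As drawn, from left to right, this step is a six-electron ring closure of a dienylketene to a cyclohexa-2,4-dienone. One bond has to be made, C5-C8, and none has to break outright; the other five changes are changes of bond order along the chain. The reactant `[CH2:8]=[CH:4]/[C:9](=[CH:3]\[C:1](C)=[C:5]=O)Oc1ccccc1` is an open chain with C5 at one end and C8 at the other. C5 is the ketene carbon: it holds its oxygen by a double bond and is double-bonded to C1 on the other side. C1 bears a methyl group and is singly bonded to C3. C3 carries one hydrogen and is double-bonded to C9. C9 bears the phenoxy group, attached through its oxygen, and is singly bonded to C4. C4 carries one hydrogen and is double-bonded to C8, the methylene end of the chain. Joining the two ends, C5-C8 forms. Along the chain, C5-C1 drops to a single bond, C1-C3 rises to a double bond, C3-C9 drops to a single bond, C9-C4 rises to a double bond, and C4-C8 drops to a single bond. No hydrogen changes its carbon, and the phenyl ring of the phenoxy group takes part in none of these changes. The product `C[C:1]1=[CH:3][C:9](Oc2ccccc2)=[CH:4][CH2:8][C:5]1=O` has a new six-membered carbon ring, closed by C5-C8. C5 is now a ring ketone carbon, bonded to C1 and C8 and still holding its oxygen; C8 is a ring methylene bonded to C4 and C5. On geometries from B3LYP-D3(BJ)/def2-SVP throughout: electronic energies in the gas phase, with barriers from the minimum at the reactant end of the path. 7.7 kcal/mol at B3LYP-D3(BJ)/def2-SVP, 8.8 kcal/mol at B3LYP-D3(BJ)/def2-TZVP: this step's barrier moves by +1.1 kcal/mol between the two. The class's own record, 44 steps computed alike: a median move of +1.0 kcal/mol, eight of ten from +0.9 kcal/mol to +1.2 kcal/mol: this step lies inside that span. In eight of ten or more of these steps the class's median, added to the barrier at B3LYP-D3(BJ)/def2-SVP, gave the barrier at B3LYP-D3(BJ)/def2-TZVP to within 0.2 kcal/mol: on a next step of the class computed alike allow for that much. Tried on this step: 8.7 kcal/mol expected, 8.8 kcal/mol found at B3LYP-D3(BJ)/def2-TZVP: off by 0.1 kcal/mol, inside the allowance.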